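In the step `COC[N:4]=[N+:9]=[N-:6].O=[N+]([O-])[C:2]1=[CH:5]CCC1>>COC[N:4]1[N:9]=[N:6][C@@:2]2([N+](=O)[O-])CCC[C@@H:5]12`, N4 at one end of the azide carries a methoxymethyl group, while N6 at the other end is bare. On the alkene side, C2 carries the nitro group and C5 a single hydrogen, and both atoms belong to the double bond of a five-membered carbocycle. The drawn structures fix the bond changes: N4-C5 forms, N6-C2 forms, and N4-N9 and C5-C2 each drop to a single bond. The product has a new five-membered ring of three nitrogens and two carbons, fused to the carbocycle.

As drawn, from left to right, this step is a 1,3-dipolar cycloaddition of an azide to an alkene.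

The forecaster reasoned that the methoxymethyl group would leave the azide modestly nucleophilic and that the nitro group would make the alkene strongly electron-poor. That pairing should lower the barrier relative to a plain cycloalkene. A trisubstituted alkene, a quaternary C2 and a puckering ring should cost some of that gain. The forecaster judged alkyl azides to be sluggish dipoles even with activation. The forecaster reasoned that exchanging a carbon-carbon pi bond and a nitrogen-nitrogen pi bond for two sigma bonds would release much energy. Loss of the azide's stabilization and of the conjugation between the nitro group and the double bond should trim that release, and the fused bicycle should add a further cost.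

How high is the climb? What follows is electronic energy at ωB97M-V/def2-TZVP on geometries from B3LYP-D3(BJ)/def2-SVP in the gas phase, with each barrier counted from the separated molecules, wherever nothing else is named. The calculation gives a 13.7 kcal/mol barrier in electronic energy above the separated molecules at ωB97M-V/def2-TZVP//B3LYP-D3(BJ)/def2-SVP in the gas phase. On the height of this saddle point, the blind forecast of 18.0 kcal/mol for the barrier in electronic energy above the separated molecules at ωB97M-V/def2-TZVP//B3LYP-D3(BJ)/def2-SVP in the gas phase proved 4.3 kcal/mol too high.

Zero-point energy enters first and yields a 15.0 kcal/mol barrier in electronic energy with zero-point energy above the separated molecules at ωB97M-V/def2-TZVP//B3LYP-D3(BJ)/def2-SVP in the gas phase. Seen as a shift, the barrier, counted from the separated molecules, rises by 1.3 kcal/mol when electronic energy with zero-point energy takes the place of electronic energy at B3LYP-D3(BJ)/def2-SVP in the gas phase. The enthalpy of activation is the enthalpy difference between the saddle point and the separated molecules, with zero-point and thermal energy included. That kind of energy yields a 14.3 kcal/mol barrier in enthalpy above the separated molecules at ωB97M-V/def2-TZVP//B3LYP-D3(BJ)/def2-SVP in the gas phase. The barrier, counted from the separated molecules, moves by 0.6 kcal/mol when enthalpy takes the place of electronic energy at B3LYP-D3(BJ)/def2-SVP in the gas phase: the two values count as about the same.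

Free energy opens with a 29.0 kcal/mol barrier in free energy (harmonic, 1 atm) above the separated molecules at ωB97M-V/def2-TZVP//B3LYP-D3(BJ)/def2-SVP in the gas phase. The barrier, counted from the separated molecules, rises by 15.3 kcal/mol when free energy (harmonic, 1 atm) takes the place of electronic energy at B3LYP-D3(BJ)/def2-SVP in the gas phase. The treatment of the low modes brings a 29.2 kcal/mol barrier in free energy (low modes after Grimme, 1 atm) above the separated molecules at ωB97M-V/def2-TZVP//B3LYP-D3(BJ)/def2-SVP in the gas phase. A change of standard state brings a 27.1 kcal/mol barrier in free energy (harmonic, 1 M) above the separated molecules at ωB97M-V/def2-TZVP//B3LYP-D3(BJ)/def2-SVP in the gas phase. With both changes in place, the saddle point shows a 27.3 kcal/mol barrier in free energy (low modes after Grimme, 1 M) above the separated molecules at ωB97M-V/def2-TZVP//B3LYP-D3(BJ)/def2-SVP in the gas phase.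

The next question concerns the level, with the geometries kept. On the geometries optimised at B3LYP-D3(BJ)/def2-SVP, the saddle point's and those of the minima on both sides, the barrier in electronic energy above the separated molecules in the gas phase comes to 7.2 kcal/mol at B3LYP-D3(BJ)/def2-SVP, 16.7 kcal/mol at B3LYP/6-31G(d), 16.1 kcal/mol at M06-2X/def2-TZVP and 13.7 kcal/mol at ωB97M-V/def2-TZVP. Seen from the level of the geometries, in electronic energy in the gas phase, the change from B3LYP-D3(BJ)/def2-SVP to B3LYP/6-31G(d)//B3LYP-D3(BJ)/def2-SVP raises the barrier, counted from the separated molecules, by 9.5 kcal/mol. Likewise, in electronic energy in the gas phase, the change from B3LYP-D3(BJ)/def2-SVP to M06-2X/def2-TZVP//B3LYP-D3(BJ)/def2-SVP raises the barrier, counted from the separated molecules, by 8.9 kcal/mol.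

The path leads on to the product. The step has a reaction energy of -27.8 kcal/mol in electronic energy between the minima at the two ends of the path at ωB97M-V/def2-TZVP//B3LYP-D3(BJ)/def2-SVP in the gas phase. The geometry's own level gives a reaction energy of -22.9 kcal/mol in electronic energy between the minima at the two ends of the path at B3LYP-D3(BJ)/def2-SVP in the gas phase. The separate molecules show a reaction energy of -36.1 kcal/mol in electronic energy between the separate, relaxed molecules of the two sides at ωB97M-V/def2-TZVP//B3LYP-D3(BJ)/def2-SVP in the gas phase. The blind forecast of -30.0 kcal/mol for the reaction energy in electronic energy between the separate, relaxed molecules of the two sides at ωB97M-V/def2-TZVP//B3LYP-D3(BJ)/def2-SVP in the gas phase proved 6.1 kcal/mol too high.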